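I start with the drawn structures: `CC1(C)C=Cc2c(O1)ccc(CN(S(=O)(=O)c1cc(OC)c(OC)cc1)C[C:8]#[CH:3])c2.c1c(ccc(c1)[N:7]=[N+:2]=[N-:4])OC>>[cH:3]1[c:8](CN(S(=O)(c2ccc(OC)c(c2)OC)=O)Cc2cc3C=CC(C)(Oc3cc2)C)[n:4][n:2][n:7]1-c1ccc(OC)cc1`. On the left I see two molecules. The substrate carries a terminal alkyne. C3 is the terminal carbon and bears the one hydrogen. C8 is its neighbour, joined to a methylene group on the sulfonamide nitrogen. That nitrogen also bears a sulfonyl group and a second methylene group. The anisyl azide has a chain of three nitrogens. N7 sits on the anisyl ring, N2 is the central atom and N4 is the terminal one. On the right I see one molecule, a triazole. I read off the new bonds. C3-N7 forms. C8-N4 forms. I commit to that much from the drawing.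

In kind, the step is a cycloaddition of an azide to a terminal alkyne that gives the 1,4-triazole.

What could one say before any calculation? The forecaster was given the drawings, the bonds that change, the method and what was asked, and no number. The forecaster reasoned that the barrier would be mainly the cost of bending the azide and the alkyne. It thought the sulfonamide nitrogen would withdraw electrons only mildly through the methylene group. It expected the para-methoxy group to change the barrier little. The forecaster reasoned that the larger alkyne orbital coefficient on C3 would favour bonding to N7. The substituent on C8 should keep N4 a little farther off. The forecaster concluded that C3-N7 would be the shorter forming bond and that C8-N4 would be the longer one.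

Now I turn to the calculation.

The neural network potential OrbMol v2 gave both energies and geometries. The potential was built to copy ωB97M-V with def2-TZVPD. Energies and geometries both carry a correction from a small network trained on similar steps at the potential's target DFT level. Gas-phase electronic energy is meant, measured from the complex of the two partners.

I take the height of the step. The calculation puts it at a 23.3 kcal/mol barrier. The blind guess of 21.0 kcal/mol for the barrier lay 2.3 kcal/mol too low. A single arrangement and conformer of the partners was followed, and a lower one is not ruled out.

Next I take the whole step. Reactants and product differ by a reaction energy that comes to -72.8 kcal/mol, between the path's two minima.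

Then I ask how far each bond has changed at the transition state. For this, Wiberg bond orders and charges are those of GFN2-xTB. The two forming bonds show a C3-N7 bond order of 0.23 at the transition state and a C8-N4 bond order of 0.27. The alkyne bond has a C3-C8 bond order of 2.59. I go on to the azide chain. Here I find an N7-N2 bond order of 1.45 and an N2-N4 bond order of 2.07.

Now I want distances. I begin with the finished bonds. The triazole has C3-N7 at 1.35 Å in the path's last minimum and C8-N4 at 1.36 Å at the product end.

I go back to the saddle point and take one bond at a time. The optimised structure shows C3-N7 at 2.18 Å at the saddle. The guess of 2.14 Å for C3-N7 lay 0.04 Å too short.

One bond remains. The same structure has C8-N4 of length 2.12 Å in the transition structure. The forecast of 2.20 Å for C8-N4 was 0.08 Å too long. The guess that C3-N7 would be the shorter forming bond did not hold.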